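Start with what is attached to the atoms that react. One reactant, `CC(=O)Oc1ccc([C:8]#[N+:7][S-:9])cc1`, ends in a straight chain of three atoms, C8, N7 and S9. C8 carries a benzene ring directly. N7 in the middle has a formal positive charge and no substituent, and S9 at the other end has a formal negative charge and no substituent either. On the benzene ring, para to the chain, sits an acetoxy group, an acetate ester joined to the ring through oxygen. This ester stands well away from the chain on the drawing, with the whole ring between them. The other reactant, `[CH:6]#[C:5]Cl`, is chloroacetylene. It is a carbon-carbon triple bond with chlorine on C5 and hydrogen on C6, and nothing else.

The whole change as drawn is `CC(=O)Oc1ccc([C:8]#[N+:7][S-:9])cc1.Cl[C:5]#[CH:6]>>CC(=O)Oc1ccc(-[c:8]2[n:7][s:9][c:5](Cl)[cH:6]2)cc1`. The two reactants join at both ends of the chain: C8-C6 forms, and S9-C5 forms in the same step. Nothing breaks off, and every atom of both reactants stays in the product. C8-N7 and C6-C5 are both drawn as triple bonds in the reactants and as ring bonds in the product.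

The product is `CC(=O)Oc1ccc(-[c:8]2[cH:6][c:5](Cl)[s:9][n:7]2)cc1`, an isothiazole. Its new five-membered ring holds one nitrogen, one sulfur and three carbons. Going round the ring, the atoms run C8, N7, S9, C5, C6. The benzene ring stays on C8, with the acetoxy group still para to that link. The chlorine stays on C5, which is now bonded to S9. The hydrogen stays on C6, which now stands between C8 and C5.

41 reactions that we have computed ourselves make up a card of this reaction's class: each, as drawn, a 1,3-dipolar cycloaddition of a nitrile sulfide to an alkyne, each with a path that joins its two ends; all of them are computed here along the path that bonds the substituted carbon of the alkyne to the sulfur end of the dipole, and pair a nitrile sulfide with a terminal alkyne; of this reaction the same holds, and the card was counted without it. At ωB97M-V/def2-TZVP//B3LYP-D3(BJ)/def2-SVP in the gas phase, all energies are electronic; a barrier counts from the separated molecules. The card's barriers have a median of 8.4 kcal/mol, which is the card's estimate for this reaction; eight of ten lie between 5.6 kcal/mol and 11.5 kcal/mol. Tried on its own members, each left out in turn, the median of the others misses the calculated barrier by 1.9 kcal/mol on the mean; 44% of these estimates lie within two kcal/mol. Calculated, this reaction's barrier is 12.3 kcal/mol. This barrier lies over the upper end of the span in which eight of ten of the card's barriers lie. The estimate came out 3.9 kcal/mol too low, a miss larger than the card's mean error of 1.9 kcal/mol. At the saddle point, C8-C6: between 2.16 Å and 2.36 Å in eight of ten of the card's reactions, 2.24 Å in their median, which is the estimate, 2.32 Å in the calculation, 0.08 Å apart; S9-C5: between 2.71 Å and 3.32 Å in eight of ten of the card's reactions, 2.85 Å in their median, which is the estimate, 2.76 Å in the calculation, 0.09 Å apart. Of the two forming bonds, estimate and calculation have the same one as the longer: S9-C5. As judged by how far its bonds have changed, the saddle point is early.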